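Read the two molecules as drawn: `C=C/[CH:6]=[N+:5](\C)[CH2-:9]` and `C[C:8]#[C:1]C(F)(F)F`. In the nitrogen-containing molecule, C6 carries a vinyl group and a hydrogen and is drawn double to N5. N5 bears a methyl group and a formal positive charge, and its neighbour C9 is a methylene end with a formal negative charge and no carbon substituent. In the alkyne, C8 and C1 are joined by a triple bond. C8 bears a methyl group and C1 bears a trifluoromethyl group. Each molecule thus offers two distinct ends, and two ways of joining them can be drawn.

What has to be known at the outset is which bonds each way makes. Path 1 is drawn as `C=C/[CH:6]=[N+:5](\C)[CH2-:9].C[C:8]#[C:1]C(F)(F)F>>C=C[C@@H:6]1[N:5](C)[CH2:9][C:1](C(F)(F)F)=[C:8]1C`: C6-C8 forms and C9-C1 forms. Path 2 is drawn as `C=C/[CH:6]=[N+:5](\C)[CH2-:9].C[C:8]#[C:1]C(F)(F)F>>C=C[C@H:6]1[N:5](C)[CH2:9][C:8](C)=[C:1]1C(F)(F)F`: C6-C1 forms and C9-C8 forms. Both products hold a ring of five atoms, made up of N5, C6, C9 and the two former alkyne carbons. In both, C6-N5 drops to a single bond and C8-C1 drops to a double bond. The products differ in their neighbours: on path 1 the methyl-bearing C8 stands next to C6 and the trifluoromethyl-bearing C1 next to C9, and on path 2 these two places are exchanged.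

Which of the two should have the lower barrier, judged from the structures alone? The forecaster reasoned that the filled orbital of the nitrogen-containing molecule would meet the empty orbital of the alkyne. It reasoned that attack at C8 would place the developing negative charge on C1 beside the fluorinated group. The forecaster argued that the empty orbital should therefore be larger at C8 than at C1. The forecaster thought that the vinyl group would make C6 the larger-coefficient nucleophilic end. The forecaster reasoned that the best orbital match would pair C6 with C8 and C9 with C1. It reasoned that the size of the trifluoromethyl group would speak for the pairing that puts that group beside the unsubstituted C9. The forecaster expected that path 1 would have the lower barrier. The forecaster judged that both effects would be moderate and that the gap should reflect this.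

The setting, unless another is named: electronic energy, ωB97M-V/def2-TZVP//B3LYP-D3(BJ)/def2-SVP, the gas phase; a barrier is measured from the separated molecules. The blind forecast that path 1 would have the lower barrier holds: the barrier in electronic energy above the separated molecules at ωB97M-V/def2-TZVP//B3LYP-D3(BJ)/def2-SVP in the gas phase on path 1, -4.7 kcal/mol, is lower than that on path 2, -2.7 kcal/mol. On the size of the gap, the blind forecast of 2.0 kcal/mol for the gap by which path 1 would lie below the other, both barriers taken in electronic energy above the separated molecules at ωB97M-V/def2-TZVP//B3LYP-D3(BJ)/def2-SVP in the gas phase, came out exactly right, which counts as a hit.

What happens to the bonds on the way to each saddle point? At the transition state the reacting atoms form a ring of five atoms on both paths. Bond orders are Wiberg bond orders in the IAO basis, at B3LYP-D3(BJ)/def2-SVP. How far has each new bond come on path 1? C6-C8 has covered 12% of the way to its product bond order at the transition state of path 1, and C9-C1 has covered 17% of the way to its product bond order. Do those two percentages put one bond in front? C9-C1 and C6-C8 are about equally far along at the transition state of path 1. Path 2 raises the same two questions for its own pair of bonds. C6-C1 has covered 12% of the way to its product bond order at the transition state of path 2, and C9-C8 has covered 16% of the way to its product bond order. Again, is one bond in front? C9-C8 and C6-C1 are about equally far along at the transition state of path 2.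

With both saddle points described, the verdict on the pair can be stated. Path 1 is favoured over path 2, of the paths computed, and the barrier in electronic energy above the separated molecules at ωB97M-V/def2-TZVP//B3LYP-D3(BJ)/def2-SVP in the gas phase of path 2 lies 2.0 kcal/mol above that of path 1.

Where do these saddle points stand between the two sides? The transition state is early in both paths. Do the forming bonds set the two paths apart? The two paths are about the same in the mean share of their change in bond order that the two forming bonds have made and the synchronicity, all at the transition state.

The two products carry the same ring and the same groups, in exchanged places. Do they differ in energy? The reaction energy in electronic energy between the separate, relaxed molecules of the two sides at ωB97M-V/def2-TZVP//B3LYP-D3(BJ)/def2-SVP in the gas phase on path 1, -87.7 kcal/mol, and that on path 2, -87.2 kcal/mol, are about the same.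

One last check remains for a sceptic: does the order of the barriers hang on the level used for the energies? The barrier in electronic energy above the separated molecules at B3LYP-D3(BJ)/def2-SVP in the gas phase on path 1, -7.1 kcal/mol, is lower than that on path 2, -4.9 kcal/mol.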